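`C[C@@H:5](O)[C@H:8]1C[C@H:9]1[CH3:3]`

On C5 of the reactant sit a hydroxyl group, a methyl group and the hydrogen H5, and the fourth bond of C5 runs to C8, a carbon of a cyclopropane ring. C9, the neighbouring ring carbon, carries a methyl group: its carbon is C3, and H3 is one of its three hydrogens. The third ring member is an unlabelled methylene carbon joined to both C8 and C9. The molecule is a neutral secondary alcohol, with C5, C8 and C9 drawn as stereocentres. The step is drawn as `C[C@@H:5](O)[C@H:8]1C[C@H:9]1[CH3:3]>>C/[C:5](O)=[CH:8]\C[CH:9]=[CH2:3].[H][H]`. By its class are meant the steps of two public data sets, computed anew, that share its pattern of bonds formed, broken and changed in order between the same elements.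

The two sides of the reaction differ in the number of molecules: one alcohol on the left, an open-chain enol and dihydrogen on the right. The two hydrogens that leave come from different carbons, H5 from C5 and H3 from C3, and these carbons stand at the two ends of the chain C5, C8, C9, C3. Three bonds break: C5-H5, C3-H3 and the ring bond C8-C9. One bond forms, H5-H3, and it makes up the dihydrogen molecule. C5-C8 rises to a double bond, and C9-C3 rises to a double bond. In the product the three-membered ring is gone, and the former ring methylene carbon links the two new double bonds; C5 bears the hydroxyl and methyl groups as an enol carbon, and C3 is a terminal methylene end. At the saddle point the reacting atoms C5, C8, C9, C3, H3 and H5 form a ring of six atoms.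

The geometries come from B3LYP-D3(BJ)/def2-SVP; the barriers, electronic energies in the gas phase, count from the minimum at the reactant end of the path. Between B3LYP/def2-SVP and B3LYP-D3(BJ)/def2-SVP this step's barrier moves by -2.5 kcal/mol: from 69.0 kcal/mol to 66.5 kcal/mol. Over 35 steps of the class, computed alike, that change has a median of -1.8 kcal/mol; its middle eight tenths run from -2.5 kcal/mol to -1.2 kcal/mol: this step lies at the lower edge of that span. A next step of this class computed alike: its barrier at B3LYP/def2-SVP plus the class's median, give or take 0.7 kcal/mol, is what to expect at B3LYP-D3(BJ)/def2-SVP: it held in eight of ten or more of these steps. On this step itself 69.0 kcal/mol with the median added gives 67.2 kcal/mol, 0.7 kcal/mol from the 66.5 kcal/mol at B3LYP-D3(BJ)/def2-SVP: within that allowance; with nothing added the two barriers lie 2.5 kcal/mol apart; this step is itself among the 35 steps counted. With the geometries unchanged, a better level, ωB97M-V/def2-TZVP, gives this step a barrier of 76.2 kcal/mol.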